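`C=C/[CH:2]=[N+:7](/C)[O-:9].C/[CH:8]=[CH:6]/C`

On the nitrone side, C2 is doubly bonded to N7 and carries a vinyl group, N7 carries a methyl group and a formal positive charge, and O9, bound to N7, carries a formal negative charge. On the alkene side, C6 and C8 are joined by a double bond, and each carries one methyl group. The reaction as drawn is `C=C/[CH:2]=[N+:7](/C)[O-:9].C/[CH:8]=[CH:6]/C>>C=C[C@H:2]1[N:7](C)[O:9][C@H:6](C)[C@H:8]1C`.

As drawn, from left to right, this step is a 1,3-dipolar cycloaddition of a nitrone to an alkene.

Two bonds form, C2-C8 and O9-C6, while C2-N7 and C8-C6 each drop to a single bond. The product is a five-membered ring in which N7 and O9 are neighbours.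

From the structures one would expect the vinyl group to give up part of its conjugation with the nitrone on the way to the saddle point, and that should raise the barrier. The forecaster reasoned that the methyl groups of the alkene would make the double bond richer in electrons, and that they would also encumber both forming bonds. The net barrier was expected to stand somewhat above that of an alkene without these methyl groups. The forecaster reasoned that trading two pi bonds for two sigma bonds would release much energy. The lost conjugation and the weak nitrogen-oxygen bond of the ring should take back a portion, and the adjacent ring substituents should do the same.

How high, then, does the saddle point stand? Throughout what follows, energies are given in electronic energy at ωB97M-V/def2-TZVP//B3LYP-D3(BJ)/def2-SVP in the gas phase and a barrier is counted from the separated molecules, unless something else is named. For this step the calculation arrives at a 19.7 kcal/mol barrier above the separated molecules, in electronic energy at ωB97M-V/def2-TZVP//B3LYP-D3(BJ)/def2-SVP in the gas phase. The blind forecast of 19.0 kcal/mol for the barrier in electronic energy above the separated molecules at ωB97M-V/def2-TZVP//B3LYP-D3(BJ)/def2-SVP in the gas phase lies 0.7 kcal/mol under the calculated value and counts as a hit.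

What becomes of that number when the structures stay fixed and the method changes? Keeping the structures of the saddle point and of the minima on both sides as B3LYP-D3(BJ)/def2-SVP gave them, the barrier in electronic energy above the separated molecules in the gas phase is 14.9 kcal/mol at B3LYP-D3(BJ)/def2-SVP, 24.6 kcal/mol at B3LYP/6-31G(d), 18.9 kcal/mol at PBE0-D3(BJ)/def2-TZVP and 19.7 kcal/mol at ωB97M-V/def2-TZVP. Two differences can be stated on that footing. With B3LYP-D3(BJ)/def2-SVP as the reference, B3LYP/6-31G(d)//B3LYP-D3(BJ)/def2-SVP gives a barrier, counted from the separated molecules, that is 9.7 kcal/mol higher, in electronic energy in the gas phase. With B3LYP-D3(BJ)/def2-SVP as the reference, PBE0-D3(BJ)/def2-TZVP//B3LYP-D3(BJ)/def2-SVP gives a barrier, counted from the separated molecules, that is 4.0 kcal/mol higher, in electronic energy in the gas phase.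

Continuum media come last. At B3LYP-D3(BJ)/def2-SVP, in electronic energy, a conductor-like polarizable continuum model of acetonitrile in place of the gas phase raises the barrier, counted from the separated molecules, by 3.3 kcal/mol, and at B3LYP-D3(BJ)/def2-SVP, in electronic energy, the SMD (solvation model based on density) continuum model of acetonitrile in place of the gas phase raises the barrier, counted from the separated molecules, by 3.2 kcal/mol. Turning to the second solvent, at B3LYP-D3(BJ)/def2-SVP, in electronic energy, a conductor-like polarizable continuum model of toluene in place of the gas phase raises the barrier, counted from the separated molecules, by 1.8 kcal/mol, and at B3LYP-D3(BJ)/def2-SVP, in electronic energy, the SMD (solvation model based on density) continuum model of toluene in place of the gas phase raises the barrier, counted from the separated molecules, by 2.4 kcal/mol.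

Where does the step lead? The path ends on a -22.5 kcal/mol reaction energy between the minima at the two ends of the path, in electronic energy at ωB97M-V/def2-TZVP//B3LYP-D3(BJ)/def2-SVP in the gas phase. Beside it stands a -14.2 kcal/mol reaction energy between the minima at the two ends of the path, in electronic energy at B3LYP-D3(BJ)/def2-SVP in the gas phase. Next comes a -31.1 kcal/mol reaction energy between the separate, relaxed molecules of the two sides, in electronic energy at ωB97M-V/def2-TZVP//B3LYP-D3(BJ)/def2-SVP in the gas phase. The blind forecast of -27.0 kcal/mol for the reaction energy in electronic energy between the separate, relaxed molecules of the two sides at ωB97M-V/def2-TZVP//B3LYP-D3(BJ)/def2-SVP in the gas phase lies 4.1 kcal/mol over the calculated value.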